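Notes to self on `N[C:1](C1[CH2:4][CH:7]1[OH:5])=[O:3]>>N[C:1]1([OH:3])C([CH:7]=[O:5])[CH2:4]1`. Start with what the drawing shows. The reactant `N[C:1](=[O:3])C1[CH2:4][CH:7]1[OH:5]` is a three-membered carbon ring. One ring carbon carries the amide group, whose carbonyl carbon is C1 and whose carbonyl oxygen is O3. The ring carbon C7 carries the hydroxyl group, O5 with H5 on it. The remaining ring member is the methylene C4, bonded to C7. In the product `N[C:1]1([OH:3])[CH2:4]C1[CH:7]=[O:5]` there is again a three-membered ring, but now C1 is a ring atom, bearing the amino group and a hydroxyl group made of O3 and the former H5, while C7 hangs outside the ring as a formyl carbon.

Bond bookkeeping. C4-C1 forms. O3-H5 forms. C7-C4 breaks. O5-H5 breaks. C7-O5 rises to a double bond, and C1-O3 drops to a single bond. The reacting atoms close a ring of six atoms at the transition state.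

Now the reasoning from structures alone. The forecaster reasoned that both sides carry a three-membered ring, so opening one should bring no net relief. It reasoned that a stabilised amide carbonyl is traded for a weaker carbon bearing amino and hydroxyl groups, so the product should lie above the reactant. From this the forecaster concluded that the transition state would be late. With no catalyst and a long proton relay, the forecaster expected a large barrier and committed to a value for it. On the sequence, the forecaster argued that a stretching C7-C4 should pile electron density on C4 and give O5 carbonyl character, so H5 would be pushed off O5 before C4-C1 is made. C4 would then close on the proton-activated C1 at the end, and the forecaster expected the path to run in two stages.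

On to the calculation. Conventions: energies are given in electronic energy at B3LYP-D3(BJ)/def2-SVP in the gas phase, unless something else is named, and a barrier is counted from the minimum at the reactant end of the path; the bond orders are of Wiberg's kind, in the IAO basis.

What to look at near the reactant end is where H5 sits between the two oxygens and how far C4 is from C1: at 1% of the stretch of the path in which the bonds change the electronic energy at B3LYP-D3(BJ)/def2-SVP in the gas phase is 9.5 kcal/mol above the minimum at the reactant end of the path, with C4-C1 at 2.45 Å (bond order 0.02), O3-H5 at 1.65 Å (0.13), C7-C4 at 1.64 Å (0.91), O5-H5 at 0.99 Å (0.74).

Next question: where is the top? The transition state lies at 56% of the stretch of the path in which the bonds change. On its position, the blind forecast that the transition state would be late holds: judged by how far the bond changes have come, the transition state is late.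

Beyond the top, check the same four bonds again, with an eye on the two carbon-carbon distances: at 74% of the stretch of the path in which the bonds change the electronic energy at B3LYP-D3(BJ)/def2-SVP in the gas phase is 47.7 kcal/mol above the minimum at the reactant end of the path, with C4-C1 at 2.01 Å (bond order 0.56), O3-H5 at 0.99 Å (0.73), C7-C4 at 2.36 Å (0.15), O5-H5 at 1.69 Å (0.13).

Do the bonds change as one group or in sequence? For the proton, along the path O3-H5 and O5-H5 change together. For the carbon shift, along the path C4-C1 lags behind C7-C4. The blind forecast that O5-H5 would change before C4-C1 along the path holds: along the path C4-C1 lags behind O5-H5. Regarding the shape of the path, the forecast that the path would run in two stages does not hold: the path has a single stage.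

Finally the height. The path's own summit corresponds to a barrier of 50.2 kcal/mol in electronic energy above the minimum at the reactant end of the path at B3LYP-D3(BJ)/def2-SVP in the gas phase. A single-point refinement on the same geometries yields a barrier of 55.4 kcal/mol in electronic energy above the minimum at the reactant end of the path at ωB97M-V/def2-TZVP//B3LYP-D3(BJ)/def2-SVP in the gas phase. For the number itself, the blind forecast of 40.0 kcal/mol for the barrier in electronic energy above the minimum at the reactant end of the path at B3LYP-D3(BJ)/def2-SVP in the gas phase came out 10.2 kcal/mol too low.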